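What exactly is "the barrier" of this step, and how high does it come out?

Start with the drawing: `CC(=O)[C@H:7]([C:1](C)=[O:9])[SiH:2](C)C>>CC(=O)/[CH:7]=[C:1](/C)[O:9][SiH:2](C)C`. On the left, C7 carries one hydrogen, an acetyl group, C1 and Si2, and Si2 bears two methyl groups and a hydrogen. C1 next door carries a methyl group and is doubly bonded to O9. On the right, Si2 sits on O9. The Si2-O9 bond forms and the Si2-C7 bond breaks, while C7-C1 rises to a double bond and C1-O9 drops to a single bond.

The step drawn here, read from left to right, is a 1,3-shift of a silyl group from carbon to oxygen.

What could one reason from this alone? The forecaster reasoned that the step would run clearly downhill because the silicon-oxygen bond should be considerably stronger than the silicon-carbon bond it would replace. It expected conjugation with the ketone in the product to repay the lost carbonyl pi bond to a large degree. The forecaster thought the cyclic geometry of the migration would cost energy. It reasoned that the silicon-carbon bond would be partly broken before the silicon-oxygen bond was well formed. The forecaster concluded that the barrier would be reachable thermally.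

To put a figure on the climb, we need a convention: barriers are counted from the reactant at its lowest located minimum; unless something else is named they are given in electronic energy, in the gas phase, at ωB97M-V/def2-TZVP//B3LYP-D3(BJ)/def2-SVP. For the saddle point, the calculation finds a barrier of 24.7 kcal/mol in electronic energy above the reactant at its lowest located minimum at ωB97M-V/def2-TZVP//B3LYP-D3(BJ)/def2-SVP in the gas phase. The blind forecast of 29.0 kcal/mol for the barrier in electronic energy above the reactant at its lowest located minimum at ωB97M-V/def2-TZVP//B3LYP-D3(BJ)/def2-SVP in the gas phase came out 4.3 kcal/mol too high.

That is one barrier of several, so let us walk through the kinds of energy. Adding the vibrational ground state brings us to a barrier of 23.9 kcal/mol in electronic energy with zero-point energy above the reactant at its lowest located minimum at ωB97M-V/def2-TZVP//B3LYP-D3(BJ)/def2-SVP in the gas phase. Next comes a barrier of 23.6 kcal/mol in enthalpy above the reactant at its lowest located minimum at ωB97M-V/def2-TZVP//B3LYP-D3(BJ)/def2-SVP in the gas phase. Going from electronic energy to enthalpy at B3LYP-D3(BJ)/def2-SVP in the gas phase lowers the barrier, counted from the reactant at its lowest located minimum, by 1.1 kcal/mol. The calculation then arrives at a barrier of 24.3 kcal/mol in free energy (harmonic, 1 atm) above the reactant at its lowest located minimum at ωB97M-V/def2-TZVP//B3LYP-D3(BJ)/def2-SVP in the gas phase. Going from electronic energy to free energy (harmonic, 1 atm) at B3LYP-D3(BJ)/def2-SVP in the gas phase moves the barrier, counted from the reactant at its lowest located minimum, by 0.4 kcal/mol, which counts as about the same. Changing the standard state gives a barrier of 24.3 kcal/mol in free energy (harmonic, 1 M) above the reactant at its lowest located minimum at ωB97M-V/def2-TZVP//B3LYP-D3(BJ)/def2-SVP in the gas phase.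

The treatment of low modes after Grimme gives each vibration an entropy between that of a harmonic oscillator and that of a free rotor, closer to the rotor the softer the vibration, while zero-point energy and enthalpy stay harmonic. That treatment yields a barrier of 24.1 kcal/mol in free energy (low modes after Grimme, 1 atm) above the reactant at its lowest located minimum at ωB97M-V/def2-TZVP//B3LYP-D3(BJ)/def2-SVP in the gas phase. With the other standard state, we have a barrier of 24.1 kcal/mol in free energy (low modes after Grimme, 1 M) above the reactant at its lowest located minimum at ωB97M-V/def2-TZVP//B3LYP-D3(BJ)/def2-SVP in the gas phase.

Then there is the question of where the count starts. The minimum at the reactant end of the path is a starting point of its own. Counted from there, the saddle point stands at a barrier of 24.7 kcal/mol in electronic energy above the minimum at the reactant end of the path at ωB97M-V/def2-TZVP//B3LYP-D3(BJ)/def2-SVP in the gas phase.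

Where does the step lead? The path closes with a -12.9 kcal/mol reaction energy in electronic energy between the minima at the two ends of the path at ωB97M-V/def2-TZVP//B3LYP-D3(BJ)/def2-SVP in the gas phase. The calculation also has a -13.2 kcal/mol reaction energy in electronic energy between the minima at the two ends of the path at B3LYP-D3(BJ)/def2-SVP in the gas phase. The step shows a -12.6 kcal/mol reaction energy in electronic energy between the separate, relaxed molecules of the two sides at ωB97M-V/def2-TZVP//B3LYP-D3(BJ)/def2-SVP in the gas phase. The blind forecast of -19.0 kcal/mol for the reaction energy in electronic energy between the separate, relaxed molecules of the two sides at ωB97M-V/def2-TZVP//B3LYP-D3(BJ)/def2-SVP in the gas phase came out 6.4 kcal/mol too low.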